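Which bonds have to be made and broken in `CCOc1cc[n:7][c:1]([N:6]=[N+:8]=[N-:2])c1>>CCOc1cc[n:7]2[c:1](c1)[n:6][n:8][n:2]2`? N7-N2 is the one bond that has to be made, and it joins the terminal nitrogen of the azide group to the pyridine nitrogen. As drawn, from left to right, this step is an azide-tetrazole ring closure. The reactant is a pyridine with two substituents: an azide group on C1, the ring carbon bonded directly to N7, and an ethoxy group on the ring carbon para to N7. The third neighbour of C1 is a ring carbon bearing hydrogen, and that carbon is bonded to the carbon with the ethoxy group. The azide chain is N6, N8, N2 in that order: N6 is bonded to C1, N8 carries the formal positive charge, and N2 carries the formal negative charge and is bonded to N8 alone. N7 has two neighbours, C1 and a ring carbon bearing hydrogen. The product is a fused bicycle with no formal charges, made of a six-membered ring and a five-membered ring of four nitrogens and one carbon. C1 and N7 are the atoms shared by the two rings, and the new ring reads C1, N6, N8, N2, N7. N7 has three neighbours in the product, with N2 as the new one. No bond has to be broken. C1-N6, drawn single in the reactant, gains double-bond character in the product.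

The two levels differ in how the energy is computed, not in the structures: the geometries are those of B3LYP-D3(BJ)/def2-SVP; electronic energies in the gas phase are used throughout; each reaction energy is taken between the reactant and the product, each at its lowest located minimum. The reaction energy of this step is -2.0 kcal/mol at M06-2X/def2-TZVP, -4.4 kcal/mol at ωB97M-V/def2-TZVP; that is a shift of -2.4 kcal/mol. In this class, with 401 steps counted, the shift has its median at -2.4 kcal/mol; -2.9 kcal/mol to -2.2 kcal/mol holds eight of ten; this step is among those counted and lies inside that span. As to a further step of the class, its reaction energy at M06-2X/def2-TZVP less 2.4 kcal/mol stands for the one at ωB97M-V/def2-TZVP, with a margin of 0.5 kcal/mol, that span's farthest reach from its median; the margin tells how well the one level can stand in for the other in this class, not how accurate either is. On this step -2.0 kcal/mol less 2.4 kcal/mol gives -4.4 kcal/mol, which is the value computed at ωB97M-V/def2-TZVP to the tenth.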